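Start at the reactant end of the path, where every bond stands as drawn in `CS[C:6](=[S:4])[O:7][c:1]1ccc(-c2ccccc2)cc1`. C1 is a ring carbon of a biphenyl group, with the second phenyl ring para to it. C1 is bonded to O7, and O7 is bonded to C6. C6 carries three groups: O7, a methylthio group, and S4, to which it has a double bond. The reaction as drawn is `CS[C:6](=[S:4])[O:7][c:1]1ccc(-c2ccccc2)cc1>>CS[C:6]([S:4][c:1]1ccc(-c2ccccc2)cc1)=[O:7]`. As drawn, from left to right, this step is a 1,3 shift of an aryl group from oxygen to sulfur in O-aryl thiono compounds.

Hold the two sides against each other. No atom enters or leaves, so the two sides are isomers. C1-S4 forms and C1-O7 breaks. O7-C6 rises to a double bond and C6-S4 drops to a single bond. The methylthio group stays on C6 on both sides, and the two rings of the biphenyl group stay joined. The atom to watch is C1, and the two atoms to watch with it are O7 and S4, both bonded to C6. What a synthetic chemist wants from the calculation is the cost of carrying the aryl group across, the place of the top on the path, and the state of the two changing bonds up there.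

What follows is electronic energy at B3LYP-D3(BJ)/def2-SVP in the gas phase, with each barrier counted from the minimum at the reactant end of the path, wherever nothing else is named. Alongside that, the charges are IAO charges and the bond orders are of Wiberg's kind, in the IAO basis. The path has a single stage.

Where on the way does the top stand? In the calculation, the transition state lies at 48% of the stretch of the path in which the bonds change. How high is that top? The climb comes out as a barrier of 40.3 kcal/mol in electronic energy above the minimum at the reactant end of the path at B3LYP-D3(BJ)/def2-SVP in the gas phase. Beside it stands a barrier of 41.9 kcal/mol in electronic energy above the minimum at the reactant end of the path at ωB97M-V/def2-TZVP//B3LYP-D3(BJ)/def2-SVP in the gas phase.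

What do the two bonds at C1 look like up there? The point at 48% of the stretch of the path in which the bonds change has an electronic energy at B3LYP-D3(BJ)/def2-SVP in the gas phase of 40.3 kcal/mol above the minimum at the reactant end of the path, with 2.31 Å for C1-S4 (bond order 0.52), 1.87 Å for C1-O7 (0.42). How far have C1-S4 and C1-O7 come at the transition state, counted in bond order? The two forming and breaking bonds have made 53% of their change in bond order at the transition state, on average: by that measure (under 40% early, over 60% late) it is central; where it lies on the way, in per cent of the stretch, is another measure.

Now back to C1, past the top, with S4 and O7 as the atoms to read. The point at 95% of the stretch of the path in which the bonds change has an electronic energy at B3LYP-D3(BJ)/def2-SVP in the gas phase of 14.1 kcal/mol above the minimum at the reactant end of the path, with 2.00 Å for C1-S4 (bond order 0.93), 2.27 Å for C1-O7 (0.04).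

From the point at 95% of that stretch the energy has 27.5 kcal/mol yet to fall to the minimum at the product end of the path. The whole step comes out with a reaction energy that comes to -13.4 kcal/mol in electronic energy between the minima at the two ends of the path at B3LYP-D3(BJ)/def2-SVP in the gas phase.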